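`Brc1ccc([C:9](c2ccc(Br)cc2)=[O+:6][O-:3])cc1.[OH2:7]>>Brc1ccc([C:9](c2ccc(Br)cc2)([O:6][OH:3])[OH:7])cc1`

`Fc1cccc([C:9](c2cccc(F)c2)=[O+:6][O-:3])c1.[OH2:7]>>Fc1cccc([C:9](c2cccc(F)c2)([O:6][OH:3])[OH:7])c1`

The pair shown is made of two reactions of a single class: from left to right as drawn, an addition of the O-H bond of a single water or alcohol molecule across a carbonyl oxide, computed in the gas phase each time.

One group separates the two reactions: the aryl group on C9, which carries a bromine atom para to C9 in the 4-bromophenyl member and a fluorine atom meta to C9 in the 3-fluorophenyl member. C9 bears two such aryl groups, and both are changed in the same way. The left-hand side of each reaction has two separate molecules, a carbonyl oxide and one water molecule. In the carbonyl oxide, C9 is doubly bonded to O6, which has a formal positive charge, and O6 is bonded to O3, which has a formal negative charge. The water molecule consists of O7, H7 and one further hydrogen atom. The right-hand side of each reaction has one neutral molecule. Two bonds are new there: C9-O7 and O3-H7. The O7-H7 bond is gone, and C9-O6 drops to a single bond. C9 thus bears a hydroxy group through O7 and a chain through O6 and O3 that ends in H7. On both sides of each reaction, the aryl groups are bonded directly to C9, an atom whose bonds change. The bromine or fluorine atom stands further off, on the ring.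

The same structures, those optimised in the gas phase, are used in both media; either member's reaction energy is a difference between the separate, relaxed molecules of the two sides: right-hand side less left-hand side; only the medium changes; the reaction energies stay electronic and at B3LYP-D3(BJ)/def2-SVP; lower means further towards the negative; at 1.0 kcal/mol or less apart, two reaction energies are too close to call.

In the gas phase the 4-bromophenyl member shows a reaction energy of -40.5 kcal/mol, the 3-fluorophenyl member one of -41.6 kcal/mol; the 3-fluorophenyl member's reaction energy is the lower of the two, by 1.1 kcal/mol.

The reaction energies in a conductor-like polarizable continuum model of acetonitrile are -35.2 kcal/mol (the 4-bromophenyl member) and -36.0 kcal/mol (the 3-fluorophenyl member); neither is named as the lower, since 0.8 kcal/mol is too close to call.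

Run the 3-fluorophenyl member's reaction forwards and the 4-bromophenyl member's backwards, on paper: the energy of that exchange is the 3-fluorophenyl member's reaction energy less the 4-bromophenyl member's.

The shifts from the gas phase to the conductor-like model of acetonitrile are +5.3 kcal/mol (the 4-bromophenyl member) and +5.6 kcal/mol (the 3-fluorophenyl member); the difference was -1.1 kcal/mol and becomes -0.8 kcal/mol: a change of 0.3 kcal/mol.

From 95 reactions of this class 132 pairs were formed and counted: 0.6 kcal/mol is the median size of a difference's change, 6.8 kcal/mol that of a reaction energy's shift; in eight pairs out of ten the change is 1.6 kcal/mol or less; a lower member is named in the gas phase in 87 pairs; in the conductor-like model of acetonitrile that member stays lower in 79, gives way in none, and the call is too close in 8; this pair is part of that count.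

Given a further pair from this class, estimate the difference in the conductor-like model of acetonitrile by the one in the gas phase; eight times out of ten the two lie within 1.6 kcal/mol; the ranking is kept in 79 of 87 ranked pairs; single reaction energies are shifted at least twice as much, 6.8 kcal/mol against 0.6 kcal/mol in the median; what is measured is the change of medium, not the error of the continuum model.

This pair's own difference changes by 0.3 kcal/mol between the two settings, within the rule's 1.6 kcal/mol; the 3-fluorophenyl member lies lower in the gas phase, while in the conductor-like model of acetonitrile no lower member can be named.

How often such an estimate holds was counted on some computed cases of the class; for further cases it may hold less often.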